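What happens when `CC(=O)Nc1ccco1` meets `CN=O`, and how many ways can the two molecules join?

Start with what the drawings give you. In the labelled ring `CC(=O)N[c:6]1o[cH:8][cH:5][cH:3]1`, C6 carries the acetamido group through its nitrogen and is bonded to the ring oxygen. C8 stands on the other side of that oxygen and carries a hydrogen. C5 and C3 are the two ring carbons between them, C5 next to C8 and C3 next to C6. In the other molecule, `C[N:9]=[O:7]`, N9 carries a methyl group and a double bond to O7.

The ring offers two ends, C6 and C8, and the other molecule offers two ends, N9 and O7. That gives two ways of joining. In the meta paths, C8-N9 forms and C6-O7 forms, as in `CC(=O)N[c:6]1o[cH:8][cH:5][cH:3]1.C[N:9]=[O:7]>>CC(=O)N[C@:6]12O[C@H:8]([CH:5]=[CH:3]1)[N:9](C)[O:7]2`. In the ortho paths, C6-N9 forms and C8-O7 forms, as in `CC(=O)N[c:6]1o[cH:8][cH:5][cH:3]1.C[N:9]=[O:7]>>CC(=O)N[C@@:6]12O[C@@H:8]([CH:5]=[CH:3]1)[O:7][N:9]2C`. Either way two new bonds form, N9-O7 drops to a single bond, C5-C3 rises to a double bond, and the ring bonds C8-C5 and C3-C6 drop to single bonds. Each way of joining goes by two names, endo and exo, which gives four paths: endo meta, exo meta, endo ortho and exo ortho. In all four, the reacting atoms form a ring of six atoms at the transition state.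

What might one look for from the structures alone? The forecaster reasoned that the acetamido group on C6 would push electron density into the ring and toward C8. It reasoned that C8 would then be the most nucleophilic carbon. The forecaster thought that N9 would be the electrophilic end of the nitroso group. It expected that the best matched pairing would be C8 with N9. The forecaster argued that the ortho paths would be worse because they would put N9 and its methyl group onto the substituted carbon C6. The forecaster thought that the methyl group on N9 would be a burden in the endo arrangement. The forecaster expected that exo would come below endo for each way of joining, and that the split between meta and ortho would be larger than the split between endo and exo.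

The level is ωB97M-V/def2-TZVP//B3LYP-D3(BJ)/def2-SVP in the gas phase and the energies are given in electronic energy, unless something else is named; a barrier is counted from the separated molecules. As for the four barriers, the blind forecast that the barriers would rise in the order the exo meta path, the endo meta path, the exo ortho path and the endo ortho path does not hold: in rising order of the barrier in electronic energy above the separated molecules at ωB97M-V/def2-TZVP//B3LYP-D3(BJ)/def2-SVP in the gas phase: the endo meta path, 12.9 kcal/mol; the endo ortho path, 14.7 kcal/mol; the exo meta path, 20.8 kcal/mol; the exo ortho path, 21.9 kcal/mol.

Set two of those paths beside each other. The endo meta path is favoured over the endo ortho path, of the paths computed, and the barrier in electronic energy above the separated molecules at ωB97M-V/def2-TZVP//B3LYP-D3(BJ)/def2-SVP in the gas phase of the endo ortho path lies 1.8 kcal/mol above that of the endo meta path. Now take the exo meta path: the barrier in electronic energy above the separated molecules at ωB97M-V/def2-TZVP//B3LYP-D3(BJ)/def2-SVP in the gas phase of the exo meta path lies 7.9 kcal/mol above that of the endo meta path. Then the exo ortho path: the barrier in electronic energy above the separated molecules at ωB97M-V/def2-TZVP//B3LYP-D3(BJ)/def2-SVP in the gas phase of the exo ortho path lies 9.0 kcal/mol above that of the endo meta path. For the products, in rising order of the reaction energy in electronic energy between the separate, relaxed molecules of the two sides at ωB97M-V/def2-TZVP//B3LYP-D3(BJ)/def2-SVP in the gas phase: the endo meta path, -9.7 kcal/mol, and the exo meta path, -9.7 kcal/mol, and the endo ortho path, -8.8 kcal/mol, and the exo ortho path, -8.8 kcal/mol, about the same.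

Now go to the transition states themselves. Bond orders are Wiberg bond orders in the IAO basis and charges are IAO charges, at B3LYP-D3(BJ)/def2-SVP. How far have the two new bonds come on each path? The two forming bonds have made 54% of their change in bond order on average at the transition state of the endo meta path, and the two forming bonds have made 54% of their change in bond order on average at the transition state of the exo ortho path. The two forming bonds have made 55% of their change in bond order on average at the transition state of the endo ortho path, and the two forming bonds have made 47% of their change in bond order on average at the transition state of the exo meta path. On position along the path, the transition state is central in all four paths.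

Within a path, the two new bonds need not have come equally far. Look at the meta pair: at the transition state of the endo meta path, C6-O7 is less advanced than C8-N9, and at the transition state of the exo meta path, C6-O7 is less advanced than C8-N9. Among the ortho paths, at the transition state of the endo ortho path, C6-N9 is further along than C8-O7. Synchronicity puts one number on each path: in rising order of the synchronicity at the transition state: the endo meta path, 0.56, and the exo meta path, 0.61, about the same; the endo ortho path, 0.72; the exo ortho path, 0.88.

Turn finally to the two atoms of the nitroso group. In rising order of the charge on O7 at the transition state: the endo meta path, -0.45 e, and the exo meta path, -0.44 e, about the same; the endo ortho path, -0.39 e; the exo ortho path, -0.36 e. In rising order of the charge on N9 at the transition state: the exo ortho path, -0.08 e; the endo ortho path, -0.03 e; the endo meta path, 0.00 e, and the exo meta path, 0.00 e, about the same.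

Does the charge on N9 at the transition state go along with the barrier here?

Among the four paths, in four of the five pairs that differ in both, the lower barrier in electronic energy above the separated molecules at ωB97M-V/def2-TZVP//B3LYP-D3(BJ)/def2-SVP in the gas phase goes with the more positive charge on N9 at the transition state, in the other one with the more negative; in one further pair the barrier differs though that charge does not.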